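Take the two bridgehead carbons in `C[C@@H]1[C@@H](CO)[C@:2]2(C)[N:3]=[CH:8][C@H:1]1[N:6]=[N:9]2>>C[C@@H]1[C@@H](CO)[C:2](C)=[N:3][CH:8]=[CH:1]1.[N:6]#[N:9]`: C2 carries a methyl group and C1 a hydrogen. The step drawn here, read from left to right, is a retro-Diels-Alder loss of dinitrogen from the bicyclic adduct of an azine and an alkene. Three two-atom bridges join C1 and C2 in the reactant. One is the nitrogen pair, with N6 on C1 and N9 on C2, the two nitrogens joined by a double bond. Another is a carbon-nitrogen double bond, with N3 on C2 and C8 on C1, and C8 carries a hydrogen. The remaining bridge is a pair of saturated ring carbons: the one on C2 bears a hydroxymethyl group, and the one on C1 bears a methyl group. Two bonds break, C2-N9 and N6-C1, and N9-N6 rises to a triple bond in the departing dinitrogen. The organic product is a six-membered ring. In that ring C2-N3 rises to a double bond, C1-C8 rises to a double bond, and C8-N3 drops to a single bond. On geometries from B3LYP-D3(BJ)/def2-SVP throughout: electronic energies in the gas phase, with barriers from the reactant at its lowest located minimum. This step's barrier reads 10.5 kcal/mol at B3LYP-D3(BJ)/def2-SVP and 12.8 kcal/mol at ωB97M-V/def2-TZVP, a move by +2.3 kcal/mol. That move has a median of +3.3 kcal/mol in its class (376 steps computed alike) and runs from +2.8 kcal/mol to +3.8 kcal/mol in eight of ten: this step lies under the lower end of that span. The rule to carry over to a next step of this class computed alike: barrier at B3LYP-D3(BJ)/def2-SVP plus the class's median gives the barrier at ωB97M-V/def2-TZVP, within 0.5 kcal/mol for eight of ten or more of the steps counted. This step's own barriers, 10.5 kcal/mol at B3LYP-D3(BJ)/def2-SVP and 12.8 kcal/mol at ωB97M-V/def2-TZVP, differ by 2.3 kcal/mol; once the median is added the distance is 1.0 kcal/mol (the sum: 13.8 kcal/mol): outside the allowance. This step belongs to the 376 steps counted.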